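The groups around the reacting atoms can be read directly from the reaction as drawn: `C[CH:7]=[CH2:5].C[N:3]([CH:8]=O)[CH2:1]N>>C/[N:3]=[CH:1]\N.C[CH:7]([CH:8]=O)[CH3:5]`. The alkene partner, `[CH2:5]=[CH:7]C`, has a methyl group on C7 and a terminal methylene carbon C5. In the second partner, `C[N:3]([CH:8]=O)[CH2:1]N`, N3 carries a methyl group, the formyl carbon C8 and the carbon C1, and C1 in turn bears an amino group and the hydrogen H1. Among the products, `C/[N:3]=[CH:1]\N` keeps the methyl group on N3 and the amino group on C1, while `C[CH:7]([CH3:5])[CH:8]=O` has the formyl carbon C8 attached to C7, and C5 now carries the former H1 as part of a methyl group.

Reading across the arrow, C5-H1 and C7-C8 form, while H1-C1 and C8-N3 break. C1-N3 rises to a double bond and C7-C5 drops to a single bond. The formyl group thus passes from N3 to C7, and H1 passes from C1 to C5. The six atoms C5, C7, C8, N3, C1 and H1 make up the ring of the transition state. The drawing itself is silent on the sequence of these changes and on their cost.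

From the structures alone, the forecaster reasoned that the price of the step would lie mainly in severing the amide bond C8-N3 and disrupting the alkene. The forecaster thought that forming a new carbon-carbon bond while cleaving that bond would be demanding. The forecaster inferred a figure for the barrier from these costs. The amino group on C1 was expected to weaken H1-C1 through its lone pair. That should make the hydrogen transfer the cheaper part of the process. The forecaster concluded that the hydrogen on C1 would be activated enough for C5-H1 to change before C8-N3. At the transition state H1 would be on its way to C5 and C7-C8 would be forming, while C8-N3 would still be largely intact. The forecaster pictured the transition state near the middle of the path. The path was expected to run in two consecutive stages through a single saddle, with hydrogen transfer and carbon-carbon bonding in the first stage and release of the amidine in the second.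

The discussion now turns to the calculation. Energies are given in electronic energy at B3LYP-D3(BJ)/def2-SVP in the gas phase, unless something else is named, and a barrier is counted from the complex of the two partners. Bond orders are Wiberg bond orders in the IAO basis.

How high does the path climb? The calculation gives a barrier in electronic energy above the complex of the two partners at B3LYP-D3(BJ)/def2-SVP in the gas phase that comes to 48.2 kcal/mol. Beside it stands a barrier in electronic energy above the complex of the two partners at ωB97M-V/def2-TZVP//B3LYP-D3(BJ)/def2-SVP in the gas phase that comes to 57.2 kcal/mol. On the height of the climb, the blind forecast of 37.0 kcal/mol for the barrier in electronic energy above the complex of the two partners at B3LYP-D3(BJ)/def2-SVP in the gas phase was 11.2 kcal/mol too low.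

Where on the path does the transition state lie? The transition state comes at 19% of the stretch of the path in which the bonds change. The blind forecast that the transition state would be central holds: judged by how far the bond changes have come, the transition state is central.

On the descent from the saddle point, the eye goes to H1, standing between C1 and C5, and to C8, standing between N3 and C7. 26% into the stretch of the path in which the bonds change, the electronic energy at B3LYP-D3(BJ)/def2-SVP in the gas phase stands at 45.8 kcal/mol above the complex of the two partners; C5-H1 is 1.13 Å long (bond order 0.81), C7-C8 is 2.26 Å long (0.39), H1-C1 is 1.78 Å long (0.13), C8-N3 is 1.44 Å long (0.96).

Do the four bonds change as one, or in a sequence? For the hydrogen, along the path H1-C1 and C5-H1 change together. H1-C1 reaches half of its change at 15% of the stretch of the path in which the bonds change, and C5-H1 reaches half of its change at 16% of that stretch. Then there are the two bonds at the formyl carbon. C7-C8 reaches half of its change at 31% of that stretch, and C8-N3 reaches half of its change at 56% of that stretch. Concerning sequence, the blind forecast that C5-H1 would change before C8-N3 along the path holds: along the path C8-N3 lags behind C5-H1. The forecast that the path would run in two stages does not hold: the path has a single stage.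

What remains to look at is the pair N3 and C8, joined by the amide bond in the second partner as drawn. 99% into the stretch of the path in which the bonds change, the electronic energy at B3LYP-D3(BJ)/def2-SVP in the gas phase stands at 5.6 kcal/mol above the complex of the two partners; C5-H1 is 1.10 Å long (bond order 0.96), C7-C8 is 1.54 Å long (0.94), H1-C1 is 3.01 Å long (0.00), C8-N3 is 2.09 Å long (0.26). At 99% of that stretch the path is not yet at its end: the energy there lies 7.2 kcal/mol above the minimum at the product end of the path. The path has a reaction energy in electronic energy between the minima at the two ends of the path at B3LYP-D3(BJ)/def2-SVP in the gas phase that comes to -1.6 kcal/mol.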